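How high is the barrier of this step, and how does that number change with the level of theory and the medium?

In `O=c1o[cH:2][cH:3][cH:1][cH:7]1.Brc1ccc([CH:4]=[CH2:9])cc1>>O=C1O[C@@H:2]2[CH:3]=[CH:1][C@H:7]1[C@@H:4](c1ccc(Br)cc1)[CH2:9]2`, C2 stands next to the ring oxygen and C7 next to the carbonyl carbon of the six-membered lactone ring, C4 carries the bromophenyl group, and C9 is the methylene end of the vinyl group. Two bonds form, C7-C4 and C2-C9. C4-C9 drops to a single bond, and C1-C3 rises to a double bond.

The step drawn here, read from left to right, is a Diels-Alder reaction of a 2-pyrone with an alkene.

From the structures alone, the forecaster reasoned that the delocalization of the ring must be broken and that the styrene must give up the conjugation between its vinyl group and its aryl ring. Both costs should raise the barrier above that of a simple diene. The forecaster expected both to be paid in the reaction energy as well. The step should be clearly downhill since two sigma bonds would replace two pi bonds, but it should be less so than for an unstabilized diene and alkene. The forecaster thought the bicyclic frame would trim the energy released further.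

Now the numbers. For all that comes, barriers are counted from the separated molecules; unless something else is named they are given in electronic energy, in the gas phase, at ωB97M-V/def2-TZVP//B3LYP-D3(BJ)/def2-SVP.

The calculation gives this step a barrier in electronic energy above the separated molecules at ωB97M-V/def2-TZVP//B3LYP-D3(BJ)/def2-SVP in the gas phase that comes to 18.2 kcal/mol. As to the height of the climb, the blind forecast of 24.0 kcal/mol for the barrier in electronic energy above the separated molecules at ωB97M-V/def2-TZVP//B3LYP-D3(BJ)/def2-SVP in the gas phase was 5.8 kcal/mol too high.

How does this number depend on the level of theory? Keeping the structures of the saddle point and of the minima on both sides as B3LYP-D3(BJ)/def2-SVP gave them, the barrier in electronic energy above the separated molecules in the gas phase is 13.5 kcal/mol at B3LYP-D3(BJ)/def2-SVP, 24.0 kcal/mol at B3LYP/6-31G(d), 13.0 kcal/mol at PBE0-D3(BJ)/def2-TZVP and 18.2 kcal/mol at ωB97M-V/def2-TZVP.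

Two of these entries can also be read as shifts. In the first case, set against B3LYP-D3(BJ)/def2-SVP, B3LYP/6-31G(d)//B3LYP-D3(BJ)/def2-SVP raises the barrier, counted from the separated molecules, by 10.5 kcal/mol, both in electronic energy in the gas phase. In the second, set against B3LYP-D3(BJ)/def2-SVP, PBE0-D3(BJ)/def2-TZVP//B3LYP-D3(BJ)/def2-SVP moves the barrier, counted from the separated molecules, by 0.5 kcal/mol, which counts as about the same, both in electronic energy in the gas phase.

Last comes the medium, with two solvents and two continuum models for each. For the first solvent, going from the gas phase to a conductor-like polarizable continuum model of acetonitrile at B3LYP-D3(BJ)/def2-SVP, in electronic energy, moves the barrier, counted from the separated molecules, by 0.2 kcal/mol, which counts as about the same, and going from the gas phase to the SMD (solvation model based on density) continuum model of acetonitrile at B3LYP-D3(BJ)/def2-SVP, in electronic energy, moves the barrier, counted from the separated molecules, by 0.6 kcal/mol, which counts as about the same. For the other solvent, going from the gas phase to a conductor-like polarizable continuum model of toluene at B3LYP-D3(BJ)/def2-SVP, in electronic energy, moves the barrier, counted from the separated molecules, by 0.1 kcal/mol, which counts as about the same, and going from the gas phase to the SMD (solvation model based on density) continuum model of toluene at B3LYP-D3(BJ)/def2-SVP, in electronic energy, moves the barrier, counted from the separated molecules, by 0.1 kcal/mol, which counts as about the same.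

Where does the step lead? The path closes with a reaction energy in electronic energy between the minima at the two ends of the path at ωB97M-V/def2-TZVP//B3LYP-D3(BJ)/def2-SVP in the gas phase that comes to -22.9 kcal/mol. It also carries a reaction energy in electronic energy between the minima at the two ends of the path at B3LYP-D3(BJ)/def2-SVP in the gas phase that comes to -15.7 kcal/mol. Beside these stands a reaction energy in electronic energy between the separate, relaxed molecules of the two sides at ωB97M-V/def2-TZVP//B3LYP-D3(BJ)/def2-SVP in the gas phase that comes to -28.9 kcal/mol. The blind forecast of -20.0 kcal/mol for the reaction energy in electronic energy between the separate, relaxed molecules of the two sides at ωB97M-V/def2-TZVP//B3LYP-D3(BJ)/def2-SVP in the gas phase was 8.9 kcal/mol too high.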